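Question: in `CC[C:8]#[N+:5][CH2-:2].C[C:4]([N+](=O)[O-])=[CH2:3]>>CC[C:8]1=[N:5][CH2:2][CH2:3][C@@:4]1(C)[N+](=O)[O-]`, which bonds have to be made and broken, and what stands at the atoms that carry them?

The step drawn here, read from left to right, is a 1,3-dipolar cycloaddition of a nitrile ylide to an alkene.

The bonds to be made are C8-C4 and C2-C3, and each joins a carbon of one molecule to a carbon of the other. No link between two atoms is lost outright: C4-C3 drops to a single bond, and the triple bond of the ylide between nitrogen and carbon appears in the product as a double bond. The ylide `[CH2-:2][N+:5]#[C:8]CC` has a methylene end, C2, with the formal negative charge, bonded to N5, with the formal positive charge; N5 is triply bonded to C8, and C8 carries an ethyl group. The alkene `[CH2:3]=[C:4](C)[N+](=O)[O-]` has a methylene end, C3, doubly bonded to C4, and C4 carries a methyl group and a nitro group. The product `CC[C:8]1=[N:5][CH2:2][CH2:3][C@@:4]1(C)[N+](=O)[O-]` is a five-membered ring with one nitrogen atom. In it, N5 and C2 carry no formal charge, C2 and C3 are two methylene groups side by side between N5 and C4, and the ethyl-bearing C8 is doubly bonded to N5. C4 is the one stereocentre of the product, drawn with a defined configuration, and neither reactant has a stereocentre.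

One set of geometries, optimised at B3LYP-D3(BJ)/def2-SVP, serves both levels; by reaction energy is meant the difference between the separate, relaxed molecules of the two sides; the comparison is of electronic energies in the gas phase. At M06-2X/def2-TZVP this step's reaction energy is -75.0 kcal/mol; at ωB97M-V/def2-TZVP it is -78.9 kcal/mol: the reaction energy shifts by -3.9 kcal/mol. For this class (262 counted steps), shifts run from -4.3 kcal/mol to -3.4 kcal/mol in eight cases of ten, with a median of -3.8 kcal/mol; this step, one of those counted, lies inside that span. On a further step of the class, the estimate of the reaction energy at ωB97M-V/def2-TZVP is the value at M06-2X/def2-TZVP less 3.8 kcal/mol; 0.5 kcal/mol is the margin, as far as that span reaches from the median; the margin tells how well the one level can stand in for the other in this class, not how accurate either is. This step by the rule: -75.0 kcal/mol less 3.8 kcal/mol comes to -78.8 kcal/mol; at ωB97M-V/def2-TZVP the calculation gives -78.9 kcal/mol; the two values lie 0.1 kcal/mol apart, inside the margin.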